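`C[SiH:9](C)[CH2:4]/[CH:1]=[CH:6]/c1cccc([N+](=O)[O-])c1>>C[SiH:9](C)[C@H:6](c1cccc([N+](=O)[O-])c1)[CH:1]=[CH2:4]`

`C[SiH:9](C)[CH2:4]/[CH:1]=[CH:6]/Oc1ccccc1>>C[SiH:9](C)[C@H:6](Oc1ccccc1)[CH:1]=[CH2:4]`

Taken from left to right as drawn, the one reaction is a 1,3-silyl shift of an allylsilane and so is the other.

Both reactions have the same three-carbon chain, C4, C1 and C6, and the same dimethylsilyl group, with Si9 as its silicon atom. On the left-hand side of each, Si9 is bonded to the methylene end of the chain, C4, and C1 and C6 are joined by a double bond. On the right-hand side of each stands an isomer of that molecule: Si9 is bonded to C6, and C1 and C4 form a vinyl group with C4 as its methylene end. The new bond on the right-hand side is Si9-C6, and Si9-C4 is gone. C4-C1 rises to a double bond, and C1-C6 drops to a single bond. The one group that is changed stands on C6. In the 3-nitrophenyl member it is a benzene ring bonded to C6 through a ring carbon, with a nitro group meta to that attachment. In the phenoxy member it is an oxygen atom bonded to C6 and carrying a phenyl ring. On the left-hand side this group is attached to an end of the double bond; on the right-hand side C6 is a saturated carbon that carries the group, Si9, C1 and one hydrogen.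

Lower means further towards the negative; at 1.0 kcal/mol or less apart, two reaction energies are too close to call; the structures of reactants and products were optimised once, at B3LYP-D3(BJ)/def2-SVP, and both levels use them; neither the kind of energy nor the medium changes: each number is an electronic reaction energy in the gas phase; right-hand side less left-hand side, taken between the reactant and the product, each at its lowest located minimum: that is either member's reaction energy.

Taken at B3LYP-D3(BJ)/def2-SVP, the reaction energy is 5.5 kcal/mol in the 3-nitrophenyl member's case and 4.0 kcal/mol in the phenoxy member's; the difference comes to 1.5 kcal/mol, and the lower value belongs to the phenoxy member.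

The 3-nitrophenyl member's reaction energy at B3LYP-D3(BJ)/def2-TZVP amounts to 5.1 kcal/mol, the phenoxy member's to 4.3 kcal/mol; neither is named as the lower, since 0.8 kcal/mol is too close to call.

Subtracting the 3-nitrophenyl member's reaction energy from the phenoxy member's gives the energy of a formal exchange: the phenoxy member's reaction forwards, the 3-nitrophenyl member's backwards.

The step from B3LYP-D3(BJ)/def2-SVP to B3LYP-D3(BJ)/def2-TZVP changes the reaction energy of the 3-nitrophenyl member by -0.4 kcal/mol and that of the phenoxy member by +0.3 kcal/mol; the difference reads -1.5 kcal/mol at B3LYP-D3(BJ)/def2-SVP and -0.8 kcal/mol at B3LYP-D3(BJ)/def2-TZVP and so changes by 0.7 kcal/mol.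

Within the class (245 counted pairs from 186 reactions), one reaction energy shifts by 0.5 kcal/mol and a pair's difference by 0.4 kcal/mol (median sizes); in eight pairs out of ten the difference changes by 0.8 kcal/mol at most; a lower member can be named at B3LYP-D3(BJ)/def2-SVP in 137 pairs: at B3LYP-D3(BJ)/def2-TZVP the same member is lower in 110, the other in none, and the call is too close in 27; this pair was itself counted.

For one more pair from the class, take the difference at B3LYP-D3(BJ)/def2-TZVP to be its value at B3LYP-D3(BJ)/def2-SVP: within 0.8 kcal/mol of that value eight times out of ten; the ranking is kept in 110 of 137 ranked pairs; single reaction energies are shifted more, but less than twice as much: 0.5 kcal/mol against 0.4 kcal/mol in the median; the counts compare one setting with the other and give no verdict on either level.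

This pair's own difference changes by 0.7 kcal/mol between the two settings, within the rule's 0.8 kcal/mol; the ranking that can be given at B3LYP-D3(BJ)/def2-SVP, with the phenoxy member lower, is too close to call at B3LYP-D3(BJ)/def2-TZVP.

How often such an estimate holds was counted on some computed cases of the class; for further cases it may hold less often.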